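`[CH2:8]=[O+:7][O-:6].Clc1cccc([CH:4]=[CH2:1])c1>>Clc1cccc([CH:4]2[CH2:8][O:7][O:6][CH2:1]2)c1`

`[CH2:8]=[O+:7][O-:6].c1csc([CH:4]=[CH2:1])c1>>c1csc([CH:4]2[CH2:8][O:7][O:6][CH2:1]2)c1`

The pair shown is made of two reactions of a single class: each time, from left to right as drawn, a 1,3-dipolar cycloaddition of a carbonyl oxide to an alkene.

Note to self, for later. The 3-chlorophenyl member and the 2-thienyl member share one partner, the carbonyl oxide, and the atoms that react carry the same labels in both. On the left-hand side of each reaction stand two molecules. One is the carbonyl oxide: C8 is double-bonded to O7, O7 is single-bonded to O6, O7 has a formal plus and O6 a formal minus. The other is an alkene with a double bond between C4 and C1. On the right-hand side of each stands one molecule with no formal charges, holding a five-membered ring of three carbons and two adjacent oxygens. The ring runs C4, C8, O7, O6, C1 and closes back on C4. New on the right are two bonds, C8-C4 and O6-C1. C8-O7 drops to a single bond, and C4-C1 drops to a single bond. The one group changed is the substituent on C4. In the 3-chlorophenyl member it is a benzene ring with chlorine meta to C4; in the 2-thienyl member it is a thiophene ring joined to C4 through the carbon next to sulfur. On both sides the group sits directly on C4, an atom whose bonds change: on the alkene carbon on the left, on a ring carbon on the right.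

Both reaction energies are defined alike: the difference between the separate, relaxed molecules of the two sides, with the left-hand side subtracted; at neither level is a structure relaxed again: reactants and products stand as optimised at B3LYP-D3(BJ)/def2-SVP; only the level changes; the reaction energies stay electronic and in the gas phase; lower means further towards the negative; at 1.0 kcal/mol or less apart, two reaction energies are too close to call.

The 3-chlorophenyl member's reaction energy at M06-2X/def2-TZVP amounts to -68.9 kcal/mol, the 2-thienyl member's to -67.5 kcal/mol; the difference comes to 1.4 kcal/mol, and the lower value belongs to the 3-chlorophenyl member.

Taken at ωB97M-V/def2-TZVP, the reaction energy is -69.0 kcal/mol in the 3-chlorophenyl member's case and -67.7 kcal/mol in the 2-thienyl member's, so that the 3-chlorophenyl member lies 1.3 kcal/mol lower.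

On paper, the 2-thienyl member's reaction forwards and the 3-chlorophenyl member's backwards add up to an exchange, whose energy is the 2-thienyl member's reaction energy less the 3-chlorophenyl member's.

The 3-chlorophenyl member's reaction energy shifts by -0.1 kcal/mol between M06-2X/def2-TZVP and ωB97M-V/def2-TZVP; the 2-thienyl member's shifts by -0.2 kcal/mol: the difference goes from +1.4 kcal/mol to +1.3 kcal/mol, a change of 0.1 kcal/mol.

For this class the count runs over 196 pairs, which draw on 175 reactions: this change of level shifts a reaction energy by 0.3 kcal/mol and the difference within a pair by 0.3 kcal/mol, median sizes; in eight pairs out of ten the difference changes by at most 0.5 kcal/mol; for the 128 pairs that can be ranked at M06-2X/def2-TZVP, the ranking at ωB97M-V/def2-TZVP is the same in 121, reversed in none and too close to call in 7; the pairs counted for the class include this pair.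

Looking ahead to the next pair of this class, no correction is applied: the difference at M06-2X/def2-TZVP is taken over at ωB97M-V/def2-TZVP, and eight times out of ten that misses by 0.5 kcal/mol or less; of the 128 ranked pairs the ranking survives in 121; here the difference is no steadier than a single reaction energy, whose median shift is 0.3 kcal/mol against 0.3 kcal/mol; the counts compare one setting with the other and give no verdict on either level.

Carried over unchanged, this pair's difference would be off by 0.1 kcal/mol, within the 0.5 kcal/mol allowed; at M06-2X/def2-TZVP as at ωB97M-V/def2-TZVP, the lower reaction energy belongs to the 3-chlorophenyl member.

How often such an estimate holds was counted on some computed cases of the class; for further cases it may hold less often.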